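What becomes of each atom when these two molecules join? Begin with what sits on the atoms that react. One molecule is `COC(=O)[c:7]1[n:9][n:4][cH:6][n:8][n:10]1`, a six-membered ring of four nitrogens and two carbons. In this ring, C7 carries a methyl ester group and has N9 and N10 as neighbours, while C6 carries one hydrogen and has N4 and N8 as neighbours. The other molecule is `c1cncc([C:5]#[CH:1])c1`, where C1 at the end of the alkyne carries a hydrogen and C5 carries a pyridine ring, joined at a ring carbon that has one carbon between it and the ring nitrogen. The product side is one molecule, `COC(=O)[C@@:7]12[N:9]=[N:4][C@@H:6]([N:8]=[N:10]1)[CH:1]=[C:5]2c1cccnc1`.

The step drawn here, read from left to right, is a Diels-Alder reaction of an azine with an alkyne.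

Now compare the two sides bond by bond. Two bonds are new on the product side: C7-C5 forms, and C6-C1 forms. No atom is lost, and no link between two atoms is gone. C7 is now bonded to the ester group, N9, N10 and C5, and C6 is bonded to its hydrogen, N4, N8 and C1. These two carbons are the bridgeheads of a bicyclic skeleton with three bridges of two atoms each: N9 and N4, N10 and N8, C5 and C1. In the nitrogen bridges, C7-N9, C7-N10, N4-C6 and N8-C6 each drop to a single bond, and N9-N4 and N10-N8 each rise to a double bond. The triple bond C5-C1 of the alkyne is a double bond in the product.

All energies are electronic energies in the gas phase; the geometries come from B3LYP-D3(BJ)/def2-SVP and stay the same at both levels; by reaction energy is meant the difference between the separate, relaxed molecules of the two sides. This step's reaction energy reads -38.3 kcal/mol at M06-2X/def2-TZVP and -41.9 kcal/mol at ωB97M-V/def2-TZVP; the shift is -3.6 kcal/mol. In this class, with 182 steps counted, the shift has a median of -3.1 kcal/mol, eight of ten from -4.0 kcal/mol to -2.2 kcal/mol; this step is among those counted and lies inside that span. For a further step in this class, take 3.1 kcal/mol off the value at M06-2X/def2-TZVP, and the result estimates that step's reaction energy at ωB97M-V/def2-TZVP, allowing 0.9 kcal/mol (how far that span reaches from its median); the margin tells how well the one level can stand in for the other in this class, not how accurate either is. Applied to this step, the rule turns -38.3 kcal/mol into -41.4 kcal/mol (less 3.1 kcal/mol); at ωB97M-V/def2-TZVP the calculation gives -41.9 kcal/mol, 0.5 kcal/mol away, inside the margin; without the median shift the two values lie 3.6 kcal/mol apart.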